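`N#[C:5]/[NH+:7]=[C-:9]\[CH:2]=[C:8]=[NH:4]>>[H]/[N:4]=[C:8](\[C:5]#N)[CH:2]=[C:9]=[NH:7]` Which has come furthest at the transition state: the new bond from the cyano carbon to the central carbon of the ketenimine group, or the bond from the cyano carbon to the protonated nitrogen? The reactant is a chain with a cyano group on a positively charged nitrogen at one end, a formally negative carbon beside that nitrogen, and a ketenimine group at the other end. In the product the cyano group sits on an imine carbon. C8-C5 forms and N7-C5 breaks.

Bond by bond, the Wiberg order (IAO basis, at B3LYP-D3(BJ)/def2-SVP) at the reactant end of the path, then at the transition state, then at the product end: C8-C5 0.01, 0.47, 1.03; N7-C5 1.13, 0.87, 0.00; C2-C9 1.27, 1.50, 1.65; N7-C9 1.33, 1.54, 2.17; C8-C2 1.54, 1.23, 1.08; C8-N4 2.21, 2.06, 1.80. For the cyano carbon C5, which stays bonded to its own nitrogen on both sides of the drawing, among the bonds that form or break the one furthest along at the transition state is C8-C5, which forms, at 45% of its change in bond order; the one least far along is N7-C5, which breaks, at 23%. A synchronicity of 1 would mean that the bonds that form or break (C8-C5 and N7-C5) have all gone through the same share of their change in bond order at the transition state; it is 0.66, and the bonds that only change their order are not counted in it.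

The IAO charges on the labelled atoms, at B3LYP-D3(BJ)/def2-SVP, in e, again at the reactant end of the path, the transition state and the product end: C9 -0.13, -0.03, 0.24; C2 -0.30, -0.23, -0.29; C8 0.26, 0.19, 0.15; C5 0.18, 0.09, 0.09; N7 -0.23, -0.21, -0.32; N4 -0.32, -0.32, -0.41. C9 is the carbon drawn with the formal negative charge, placed between the protonated nitrogen N7 and the methine carbon C2, and on the way to the transition state C9 has become more positive by 0.10 e: the largest such shift among the labelled atoms. Signs left aside, there is less charge on the labelled atoms at the transition state than at the reactant end of the path or at the product end. The Wiberg orders of an atom's own changing bonds, summed at the reactant end of the path, then at the transition state, then at the product end: C9 (C2-C9 and N7-C9): 2.60, 3.04, 3.82, with a value at the transition state that is neither its lowest nor its highest by as much as 0.10.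

With the cyano group passing from N7 to C8 across a ring of five atoms at the transition state, the calculation gives a barrier in electronic energy above the minimum at the reactant end of the path at ωB97M-V/def2-TZVP//B3LYP-D3(BJ)/def2-SVP in the gas phase that comes to 30.6 kcal/mol.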